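`[H]/N=[C:1]1\OC[C@@:6]12C[NH:2]2>>[H]/N=[C:1]1\OC[C-:6]2C[NH+:2]12` is the first reaction and `C[C@@H:8]1[O:11][CH2:4]1>>C[CH2:8][O+:11]=[CH-:4]` is the second reaction. When the ring rearrangement of the spiro aziridine and the hydrogen shift with ring opening of the methyl epoxide are carried from electronic energy through to free energy, how far apart do the two barriers end up, and which of them is the higher?

Start with the first reaction. The reactant `[H]/N=[C:1]1\OC[C@@:6]12C[NH:2]2` is a spiro compound, meaning two rings share one carbon atom. One ring has four members: an imine carbon, an oxygen, a methylene group and the spiro carbon. The other ring has three members and is an aziridine, made of the spiro carbon, a methylene group and a nitrogen that carries one hydrogen. In labels, C1 is the imine carbon, C6 the spiro carbon and N2 the aziridine nitrogen. C1 has a double bond to an outside nitrogen with one hydrogen on it, a single bond to the ring oxygen, and a single bond to C6. Two bonds change. C1-C6 breaks and C1-N2 forms. C1 moves over from the carbon of the aziridine to its nitrogen, one atom along. The product `[H]/N=[C:1]1\OC[C-:6]2C[NH+:2]12` is a fused bicycle. The oxygen ring now has five members, the three-membered ring is still there, and the two rings share an edge. N2 ends with four bonds and a formal positive charge, C6 with three bonds and a formal negative charge. The imine group, the ring oxygen and both methylene groups come through untouched, and every hydrogen stays on the atom it started on. Hydrogen count off the drawing of the spiro compound: one on the imine nitrogen, two on each methylene group, one on the aziridine nitrogen.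

Now the second reaction. The reactant `C[C@@H:8]1[O:11][CH2:4]1` is an epoxide with one methyl group. Its ring has three members, two carbons and an oxygen. C8 is the ring carbon with the methyl group and one hydrogen, C4 is the ring methylene carbon, O11 is the ring oxygen, and H4 is one of the two hydrogens on C4. Three bonds are made or broken. C4-H4 breaks, C8-H4 forms, and C8-C4 breaks. C4-O11 rises to a double bond in the drawing. The product `C[CH2:8][O+:11]=[CH-:4]` is an open chain. C8, with its methyl group and the former H4, is now the methylene of an ethyl group on O11. O11 is drawn with a formal positive charge, and C4 keeps one hydrogen and is drawn with a formal negative charge. Hydrogen count for the epoxide: three on the methyl group, one on C8, two on C4.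

What the drawings have in common: each reactant holds a three-membered ring with one heteroatom, each reaction breaks a carbon-carbon bond, and each product is drawn with a plus on the heteroatom and a minus on a carbon, neutral overall. Where they part: the aziridine ring survives while the epoxide ring opens. The spiro compound ends bicyclic while the epoxide ends acyclic. The spiro compound brings an imine and a second ring with oxygen along, the epoxide just a methyl group. Sorting the bond lists by the atoms at their ends, one or more of the bonds that form or break in the second reaction end at a hydrogen atom, in the first reaction none does; both start from one molecule and end as one.

Each barrier is counted from the minimum at the reactant end of the path; all stand at ωB97M-V/def2-TZVP on geometries from B3LYP-D3(BJ)/def2-SVP in the gas phase. Zero-point and thermal terms come from a frequency calculation at B3LYP-D3(BJ)/def2-SVP, at 298.15 K. The barrier of the first reaction, kind by kind, in kcal/mol: 77.0 (electronic energy), 75.3 (with zero-point energy), 75.0 (enthalpy), 75.8 (free energy, harmonic, 1 atm), 75.8 (free energy, low modes after Grimme, 1 M). The barrier of the second reaction, kind by kind, in kcal/mol: 77.9 (electronic energy), 74.6 (with zero-point energy), 74.6 (enthalpy), 74.5 (free energy, harmonic, 1 atm), 74.5 (free energy, low modes after Grimme, 1 M). A move of the standard state from 1 atm to 1 M changes neither free-energy barrier: one species goes in and one saddle point comes out in each reaction. Apart from the standard state, the last step moves the first reaction's barrier by 0.0 and the second's by 0.0 kcal/mol: the low modes' treatment after Grimme.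

Set among computed reactions that move heavy atoms alone, -1.7 kcal/mol is the first reaction's zero-point step; the 5,257 reactions from one molecule with no hydrogen among the atoms whose bonds form or break have a median of -1.9, with the first tenth at -3.3 and the last at -0.8 kcal/mol: it lies between the two tenths. For the epoxide, where H4 goes from C4 to C8, the second reaction's zero-point step, -3.3 kcal/mol, lies between the first and the last tenth of the 830 reactions from one molecule, where a hydrogen goes from carbon to carbon: median -3.7, first and last tenth -5.2 and -2.7 kcal/mol. Side by side, zero-point energy shifts the second reaction's barrier by -3.3 and the first reaction's by -1.7 kcal/mol; 1.6 kcal/mol lies between the two steps, and the lower one is the second reaction's. Each starting molecule, counted off its drawing, has six bonds to hydrogen; above 2,500 cm-1 the first reaction has six modes in the reactant and six at the saddle point, the second six and five; in both the first count equals the number of bonds to hydrogen atoms. With C4-H4 the one bond to hydrogen that breaks, the modes above 2,500 cm-1 move the first reaction's barrier by -0.2 and the second's by -4.9 kcal/mol: the second reaction's part is the lower by 4.7 kcal/mol; all other modes together move the first's by -1.5 and the second's by +1.6 kcal/mol. Looking beyond the aziridine and the epoxide, the zero-point step is the lower where a hydrogen is among the atoms whose bonds form or break, as in 79 of 100 pairs of this kind. The modes above 2,500 cm-1 are the stretches of the bonds to hydrogen; in the second reaction the hydrogen whose bond breaks has no such stretch at the saddle point, and that stretch's zero-point energy comes off the barrier. Back to the spiro rearrangement and the epoxide opening: the two barriers, within 1.0 kcal/mol of each other in electronic energy, lie 1.3 kcal/mol apart in free energy (low modes after Grimme, 1 M), the first reaction's the higher.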